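`CO/[CH:8]=[CH:1]/[CH:9]=[CH2:6].O=C1C=C(Br)C(=O)[CH:3]=[CH:2]1`

How far does the barrier of this step differ from one level of theory to the next?

Let us begin with the ring of atoms in which the bonds change. At the saddle point the reacting atoms C6, C9, C1, C8, C3 and C2 form a ring of six atoms, and the transition state is exo. The two molecules are `[CH2:6]=[CH:9]/[CH:1]=[CH:8]/OC`, an open chain of four carbons, C8, C1, C9 and C6, with a methoxy group on C8, and `O=C1[CH:2]=[CH:3]C(=O)C(Br)=C1`, a six-membered ring with two carbonyl groups and a bromine, in which C2 and C3 are joined by a double bond. The new bonds are C6-C2 and C8-C3. C9-C1 rises to a double bond, C6-C9 drops to a single bond, C1-C8 drops to a single bond and C2-C3 drops to a single bond. The step drawn here, read from left to right, is a Diels-Alder reaction.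

The saddle point and the minima on both sides were optimised at B3LYP-D3(BJ)/def2-SVP in gas phase. Every other level you will meet here is a single point on those geometries. So what is open? How high is the barrier at each level? What does each change of level do to it, and by how much? What does the reaction energy come to? Now the convention for all of this: what follows is electronic energy at B3LYP-D3(BJ)/def2-SVP in the gas phase wherever nothing else is named, with each barrier counted from the separated molecules.

Let us take the shifts one functional after another. To begin, in electronic energy in the gas phase, the change from B3LYP-D3(BJ)/def2-SVP to B3LYP/6-31G(d)//B3LYP-D3(BJ)/def2-SVP raises the barrier, counted from the separated molecules, by 11.5 kcal/mol. Staying with that basis set, in electronic energy in the gas phase, the change from B3LYP-D3(BJ)/def2-SVP to B3LYP-D3(BJ)/6-31G(d)//B3LYP-D3(BJ)/def2-SVP moves the barrier, counted from the separated molecules, by 0.5 kcal/mol, which counts as about the same. Still on that basis set, with another functional, in electronic energy in the gas phase, the change from B3LYP-D3(BJ)/def2-SVP to M06-2X/6-31G(d)//B3LYP-D3(BJ)/def2-SVP raises the barrier, counted from the separated molecules, by 3.0 kcal/mol. Keeping that functional and taking the other basis set, in electronic energy in the gas phase, the change from B3LYP-D3(BJ)/def2-SVP to M06-2X/def2-TZVP//B3LYP-D3(BJ)/def2-SVP raises the barrier, counted from the separated molecules, by 6.8 kcal/mol. Then, on that same basis set, in electronic energy in the gas phase, the change from B3LYP-D3(BJ)/def2-SVP to ωB97X-D/def2-TZVP//B3LYP-D3(BJ)/def2-SVP raises the barrier, counted from the separated molecules, by 8.2 kcal/mol.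

Now the barriers themselves, in the same order of levels, with the level of the geometry at the head of the row. Keeping the structures of the saddle point and of the minima on both sides as B3LYP-D3(BJ)/def2-SVP gave them, the barrier in electronic energy above the separated molecules in the gas phase is 6.6 kcal/mol at B3LYP-D3(BJ)/def2-SVP, 18.1 kcal/mol at B3LYP/6-31G(d), 6.0 kcal/mol at B3LYP-D3(BJ)/6-31G(d), 9.6 kcal/mol at M06-2X/6-31G(d), 13.3 kcal/mol at M06-2X/def2-TZVP and 14.8 kcal/mol at ωB97X-D/def2-TZVP.

Now the reaction energies, which set the two separate molecules against the product. For the step as drawn, the calculation finds a reaction energy in electronic energy between the separate, relaxed molecules of the two sides at B3LYP-D3(BJ)/def2-SVP in the gas phase that comes to -37.0 kcal/mol. The same two molecules and the same product carry a reaction energy in electronic energy between the separate, relaxed molecules of the two sides at B3LYP/6-31G(d)//B3LYP-D3(BJ)/def2-SVP in the gas phase that comes to -25.4 kcal/mol. Next in the row stands a reaction energy in electronic energy between the separate, relaxed molecules of the two sides at B3LYP-D3(BJ)/6-31G(d)//B3LYP-D3(BJ)/def2-SVP in the gas phase that comes to -36.6 kcal/mol. Then comes a reaction energy in electronic energy between the separate, relaxed molecules of the two sides at M06-2X/6-31G(d)//B3LYP-D3(BJ)/def2-SVP in the gas phase that comes to -43.2 kcal/mol. The row continues with a reaction energy in electronic energy between the separate, relaxed molecules of the two sides at M06-2X/def2-TZVP//B3LYP-D3(BJ)/def2-SVP in the gas phase that comes to -36.4 kcal/mol. It closes with a reaction energy in electronic energy between the separate, relaxed molecules of the two sides at ωB97X-D/def2-TZVP//B3LYP-D3(BJ)/def2-SVP in the gas phase that comes to -37.5 kcal/mol.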